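`[BH3-:5][NH3+:9].CC(C)[N:8]=[C:6](C)C>>[BH2:5][NH2:9].CC(C)[NH:8][CH:6](C)C`

`[BH3-:5][NH3+:9].COC(=O)C[N:8]=[C:6](C)C>>[BH2:5][NH2:9].COC(=O)C[NH:8][CH:6](C)C`

Each of the two reactions drawn here, read from left to right, is a transfer of two hydrogens from an amine borane to an imine.

One thing changes between the two imines: the group on N8. The isopropyl member carries an isopropyl group there, and the (methoxycarbonyl)methyl member carries a methylene group that bears a methyl ester. The amine borane is the same molecule in both reactions, with B5 joined to N9, a formal negative charge on boron and a formal positive charge on nitrogen. In both imines, C6 carries two methyl groups and is doubly bonded to N8. H9 is bonded to N9, and H5 is bonded to B5. In both reactions, the H9-N9 bond breaks and the H9-N8 bond forms, so the nitrogen of the amine borane hands its hydrogen to the imine nitrogen. The B5-H5 bond breaks and the H5-C6 bond forms, so boron hands its hydrogen to the imine carbon. C6-N8 drops to a single bond. The varied group stands directly on N8, an atom that takes up a new bond, and its attached carbon is two bonds from C6. The products are aminoborane, with B5 and N9 still joined and both formal charges gone, and a secondary amine in which N8 carries the former H9, the varied group and an isopropyl group built on C6.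

All barriers here are electronic energies in the gas phase; at 1.0 kcal/mol or less a gap counts as too close to call; both levels use one set of geometries, optimised at B3LYP-D3(BJ)/def2-SVP; the two barriers have the same kind of zero: the separated molecules.

At M06-2X/def2-TZVP the calculation gives 10.4 kcal/mol for the isopropyl member and 9.0 kcal/mol for the (methoxycarbonyl)methyl member; between the two lies a gap of 1.4 kcal/mol, the (methoxycarbonyl)methyl member being the lower.

The barriers at ωB97M-V/def2-TZVP are 11.8 kcal/mol for the isopropyl member and 10.8 kcal/mol for the (methoxycarbonyl)methyl member; at 1.0 kcal/mol apart the two are too close to call.

With the change of level the isopropyl member's barrier moves by +1.4 kcal/mol and the (methoxycarbonyl)methyl member's by +1.8 kcal/mol; the gap between the two, counted as the (methoxycarbonyl)methyl member's barrier less the isopropyl member's, changes from -1.4 kcal/mol to -1.0 kcal/mol, by 0.4 kcal/mol.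

Across 148 counted pairs of 122 reactions in this class, 1.8 kcal/mol is the median size of a barrier's move and 0.3 kcal/mol that of a gap's; eight of ten gaps move by 0.6 kcal/mol or less; the order that is called at M06-2X/def2-TZVP, in 90 pairs, stands at ωB97M-V/def2-TZVP in 80, is turned round in none and is too close to call in 10; this pair is among those counted.

As for a further pair of this class, carry the gap over from M06-2X/def2-TZVP to ωB97M-V/def2-TZVP unchanged and allow 0.6 kcal/mol, which covers eight cases of ten; a single barrier is another matter: its median move, 1.8 kcal/mol, is at least twice the gap's, 0.3 kcal/mol; what is counted is what the change of level does to a pair's gap, not the error of either level.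

Worked on this pair: a move of 0.4 kcal/mol, within the allowance of 0.6 kcal/mol; the (methoxycarbonyl)methyl member has the lower barrier at M06-2X/def2-TZVP; at ωB97M-V/def2-TZVP the two are too close to call.

How often such an estimate holds was counted on some computed cases of the class; for further cases it may hold less often.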